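The groups on and next to the reacting atoms can be read directly from the reaction as drawn: `C[SiH:5](C)[CH2:1]/[CH:9]=[CH:7]/c1cccc(C#N)c1>>C[SiH:5](C)[C@@H:7](c1cccc(C#N)c1)[CH:9]=[CH2:1]`. As drawn, from left to right, this step is a 1,3-silyl shift of an allylsilane. In the reactant, Si5 carries two methyl groups and one hydrogen, and its fourth bond joins it to the methylene carbon C1. That carbon stands at one end of a chain of three carbons, C1, C9 and C7. C1 bears two hydrogens and is joined to C9 by a single bond. C9 bears one hydrogen and is joined to C7 by a double bond, drawn as the trans isomer, with C1 and the aromatic ring on opposite sides. C7 bears one hydrogen and a six-membered benzene ring, and that ring carries a cyano group meta to C7. The reactant, as drawn, has no stereocentre.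

Reactant and product are isomers, and four bonds among Si5, C1, C9 and C7 change between them. The Si5-C1 bond breaks, and the Si5-C7 bond forms. Within the chain, C1-C9 rises to a double bond and C9-C7 drops to a single bond. The cyano group, the benzene ring and the two methyl groups lie outside this list of bonds. In the product `[CH2:1]=[CH:9][C@H:7](c1cccc(C#N)c1)[SiH:5](C)C`, the new Si5-C7 bond places silicon on the carbon that bears the ring, and C7 now carries four different groups: the silyl group, one hydrogen, the cyanophenyl ring and a vinyl group. C7 is therefore a stereocentre, drawn as one enantiomer. C1 is now the terminal methylene carbon of the new C1-C9 double bond.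

Both barriers count from the reactant at its lowest located minimum, at B3LYP-D3(BJ)/def2-SVP in the gas phase, with geometries and harmonic frequencies of that level; in this class one molecule passes through the saddle point. The energy that vibrations keep at absolute zero, the zero-point energy, differs between starting point and saddle point: that difference is added. In electronic energy 47.2 kcal/mol, with zero-point energy 46.1 kcal/mol: this reaction's correction comes to -1.1 kcal/mol. Over 145 counted reactions of the class: a median of -1.1 kcal/mol, -1.3 kcal/mol to -0.9 kcal/mol for four in five. A margin of 0.2 kcal/mol around the electronic barrier less 1.1 kcal/mol took in at least four in five of these reactions: keep it for a further reaction. 47.2 kcal/mol less 1.1 kcal/mol leaves 46.1 kcal/mol; computed: 46.1 kcal/mol; the gap, 0.0 kcal/mol, lies inside the margin.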